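`COC(=O)[C@H]1[C@H](C(C)=O)[C@H:2]2[CH:9]=[N:4][C@@H:8]1[N:1]=[N:3]2`

A: Take C2-N3 and N1-C8 in `COC(=O)[C@H]1[C@H](C(C)=O)[C@H:2]2[CH:9]=[N:4][C@@H:8]1[N:1]=[N:3]2>>COC(=O)[C@H]1[C@H](C(C)=O)[CH:2]=[CH:9][N:4]=[CH:8]1.[N:3]#[N:1]`: both have to break, and N1 and N3 leave as dinitrogen.

B: What do those two bonds hold together?

A: C2 and C8 are the bridgeheads, joined by three bridges of two atoms each: N1 and N3, then C9 and N4, then the two carbons that carry the ester and acetyl groups.

B: And the bonds that stay?

A: C2-C9 rises to a double bond. C8-N4 rises to a double bond. N4-C9 drops to a single bond. N3-N1 ends as the triple bond of dinitrogen. What remains is a six-membered ring holding N4, with the ester-bearing carbon beside C8 and the acetyl-bearing carbon beside C2.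

A: The step drawn here, read from left to right, is a retro-Diels-Alder loss of dinitrogen from the bridged adduct of an azine and an alkene or allene.

B: Where do the structures come from?

A: The saddle point and the minima on both sides were optimised at B3LYP-D3(BJ)/def2-SVP in gas phase; every other level is a single point on those structures.

B: Then what is open? What does the dispersion term do to the barrier? What does each other level do to it, and in which direction? How high is the barrier at each level?

A: One convention for what comes: unless the sentence names something else, read every energy as electronic energy at B3LYP-D3(BJ)/def2-SVP in the gas phase and every barrier as measured from the reactant at its lowest located minimum. Start with the dispersion term: at B3LYP-D3(BJ)/def2-SVP, in electronic energy, the D3(BJ) dispersion term moves the barrier, counted from the reactant at its lowest located minimum, by 0.2 kcal/mol: the two values count as about the same.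

B: And with the other basis set?

A: Changing the basis set, from B3LYP-D3(BJ)/def2-SVP to B3LYP-D3(BJ)/6-31G(d)//B3LYP-D3(BJ)/def2-SVP the barrier, counted from the reactant at its lowest located minimum, moves by 0.1 kcal/mol: the two values count as about the same; both barriers are in electronic energy in the gas phase.

B: Now another functional.

A: Next in line, from B3LYP-D3(BJ)/def2-SVP to PBE0-D3(BJ)/def2-SVP//B3LYP-D3(BJ)/def2-SVP the barrier, counted from the reactant at its lowest located minimum, rises by 3.5 kcal/mol; both barriers are in electronic energy in the gas phase.

B: Two levels remain.

A: For the first of them, from B3LYP-D3(BJ)/def2-SVP to ωB97X-D/6-311+G(d,p)//B3LYP-D3(BJ)/def2-SVP the barrier, counted from the reactant at its lowest located minimum, rises by 3.8 kcal/mol; both barriers are in electronic energy in the gas phase. For the second, from B3LYP-D3(BJ)/def2-SVP to ωB97X-D/def2-TZVP//B3LYP-D3(BJ)/def2-SVP the barrier, counted from the reactant at its lowest located minimum, rises by 3.6 kcal/mol; both barriers are in electronic energy in the gas phase.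

B: Now the barriers themselves, level by level.

A: Keeping the structures of the saddle point and of the minima on both sides as B3LYP-D3(BJ)/def2-SVP gave them, the barrier in electronic energy above the reactant at its lowest located minimum in the gas phase is 7.4 kcal/mol at B3LYP-D3(BJ)/def2-SVP, 7.2 kcal/mol at B3LYP/def2-SVP, 7.3 kcal/mol at B3LYP-D3(BJ)/6-31G(d), 10.9 kcal/mol at PBE0-D3(BJ)/def2-SVP, 11.2 kcal/mol at ωB97X-D/6-311+G(d,p) and 11.0 kcal/mol at ωB97X-D/def2-TZVP.

B: Now the reaction energies, for the products `COC(=O)[C@@H]1C=NC=C[C@H]1C(C)=O` and `N#N`.

A: The calculation comes to a reaction energy of -30.9 kcal/mol at B3LYP-D3(BJ)/def2-SVP in the gas phase, in electronic energy, between the separate, relaxed molecules of the two sides. With the dispersion term left out, it comes to a reaction energy of -36.6 kcal/mol at B3LYP/def2-SVP//B3LYP-D3(BJ)/def2-SVP in the gas phase, in electronic energy, between the separate, relaxed molecules of the two sides. The other basis set brings a reaction energy of -29.2 kcal/mol at B3LYP-D3(BJ)/6-31G(d)//B3LYP-D3(BJ)/def2-SVP in the gas phase, in electronic energy, between the separate, relaxed molecules of the two sides. Next in line stands a reaction energy of -22.7 kcal/mol at PBE0-D3(BJ)/def2-SVP//B3LYP-D3(BJ)/def2-SVP in the gas phase, in electronic energy, between the separate, relaxed molecules of the two sides. The last two levels give a reaction energy of -33.0 kcal/mol at ωB97X-D/6-311+G(d,p)//B3LYP-D3(BJ)/def2-SVP in the gas phase, in electronic energy, between the separate, relaxed molecules of the two sides and a reaction energy of -34.8 kcal/mol at ωB97X-D/def2-TZVP//B3LYP-D3(BJ)/def2-SVP in the gas phase, in electronic energy, between the separate, relaxed molecules of the two sides.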